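My first move is to retell what the forecaster thought on seeing the structures. The forecaster pictured a four-membered ring of reacting atoms with nothing else in the molecule reaching in to help. It reasoned that the hydroxyl oxygen would stay a spectator. The forecaster judged this to be an intrinsically hard kind of step, one that should give up two sigma bonds and get back only one sigma bond and a pi bond.

Let me look at the structures myself. The reactant is `CCO[CH2:7][CH2:8]O`. C7 carries H7 and the ether oxygen. C8 carries H8 and the hydroxyl group. C7-H7 breaks. C8-H8 breaks. H7-H8 forms. C7-C8 rises to a double bond. The products are `CCO/C=C\O` and `[H][H]`. Four atoms, one ring. That much I can commit to.

Next, the forecaster on the oxygens. The forecaster argued that the two oxygen substituents would weaken the neighbouring bonds to hydrogen and would stabilise the emerging double bond. It expected a barrier below that of a plain alkane but still very high. The forecaster held that the products would not repay the two bonds given up, and it inferred that the transition state should lie toward the product side. The forecaster therefore expected C8-H8 to be greatly stretched, and it expected H7-H8 to be already close to its value in a hydrogen molecule.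

Now the geometry. In the reactant I find C7-H7 at 1.11 Å in the reactant as the data set optimised it and C8-H8 at 1.10 Å. The saddle point shows H7-H8 at 0.96 Å and C7-H7 at 1.63 Å and C8-H8 at 1.58 Å at the transition state. For reference, the product side has H7-H8 at 0.75 Å in the products as the data set optimised them together. The vibrational analysis gives a single imaginary frequency of 1383i cm-1.

How far has each bond come? A convention is needed here: the bond orders are of Wiberg's kind, in the IAO basis and the charges are IAO charges, at B3LYP-D3(BJ)/def2-SVP on the data set's geometries. At the saddle point the calculation gives an H7-H8 bond order of 0.47 at the transition state and a C7-C8 bond order of 1.34. On the two breaking bonds: the bond order of C7-H7 at the transition state, 0.40, and that of C8-H8, 0.41, are about the same. As an overall measure, on average the three forming and breaking bonds stand at 54% of their change in bond order at the transition state.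

Now I need energies, and again a convention: energies are given in electronic energy at B97-D3/def2-mSVP in the gas phase, unless something else is named, and a barrier is counted from the reactant as the data set optimised it. The energies at B97-D3/def2-mSVP are those of the data set of Grambow, Pattanaik and Green; the set checked that the motion of the imaginary mode fits the bonds that change and reports no path followed down from the saddle point; bond orders, charges and any energy named at B3LYP-D3(BJ)/def2-SVP are ours, on the data set's geometries. For the climb the calculation gives a barrier of 92.4 kcal/mol in electronic energy at B97-D3/def2-mSVP in the gas phase (above the reactant as the data set optimised it). Between the two sides it gives a reaction energy of 32.0 kcal/mol in electronic energy at B97-D3/def2-mSVP in the gas phase (between the two sides as the data set optimised them). For the way back it gives a reverse barrier of 60.3 kcal/mol in electronic energy at B97-D3/def2-mSVP in the gas phase (above the products as the data set optimised them together, as one complex).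

Now I go through the guesses one at a time. On the height: the blind forecast of 98.0 kcal/mol for the barrier in electronic energy at B97-D3/def2-mSVP in the gas phase (above the reactant as the data set optimised it) came out 5.6 kcal/mol too high. On the new bond between the hydrogens: the blind forecast of 0.92 Å for H7-H8 at the transition state came out 0.04 Å too short, which counts as a hit. On the breaking bond at C8: the forecast of 1.50 Å for C8-H8 came out 0.08 Å too short, which counts as a hit. On where the saddle point stands: the blind forecast that the transition state would be late does not hold: the saddle point is central.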